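What comes apart in this fluorine-bearing ring, and what stands on each side of the step?

Start with the drawing: `F[C:10]1=[CH:8][C:1](=[O:2])[C:3](=[O:4])[O:5]1>>F[C:10]([CH:8]=[C:1]=[O:2])=[O:5].[C-:3]#[O+:4]`. Fluorine sits on C10 and hydrogen on C8, and a double bond joins these two carbons. C3 carries O4 as a carbonyl group and is joined to the ring oxygen O5 and to C1, which carries the carbonyl oxygen O2. As drawn, from left to right, this step is a loss of carbon monoxide from a furan-2,3-dione to an alpha-oxoketene. The reactant `[O:2]=[C:1]1[CH:8]=[C:10](F)[O:5][C:3]1=[O:4]` is a five-membered ring. The product side holds two molecules: the open chain `[O:2]=[C:1]=[CH:8][C:10](=[O:5])F` and carbon monoxide, `[C-:3]#[O+:4]`, made of C3 and O4. The O5-C3 bond breaks, and the C3-C1 bond breaks. O5-C10 rises to a double bond, which makes C10 the carbon of an acid fluoride group. C8-C10 drops to a single bond. C1-C8 rises to a double bond, and C8, C1 and O2 form the ketene end of the chain. C3-O4 rises to a triple bond.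

The geometries come from B3LYP-D3(BJ)/def2-SVP and stay the same at both levels; each reaction energy is taken between the separate, relaxed molecules of the two sides; all energies are electronic energies in the gas phase. From B3LYP/def2-SVP to B3LYP-D3(BJ)/def2-SVP this step's reaction energy goes from 1.9 kcal/mol to 4.8 kcal/mol: a shift of +2.9 kcal/mol. For this class (350 counted steps), the same change of level shifts the reaction energy by +3.0 kcal/mol in the median, by +2.6 kcal/mol to +3.2 kcal/mol in eight of ten; among those counted, this step lies inside that span. With a further step of this class in hand, the reaction energy at B3LYP-D3(BJ)/def2-SVP is estimated as the one at B3LYP/def2-SVP plus 3.0 kcal/mol, with a margin of 0.4 kcal/mol, that span's farthest reach from its median; that margin is on the change of level alone. Worked on this step, 1.9 kcal/mol plus 3.0 kcal/mol makes 4.9 kcal/mol; at B3LYP-D3(BJ)/def2-SVP the calculation gives 4.8 kcal/mol, a gap of 0.1 kcal/mol, inside the margin. With the geometries unchanged, a better level, ωB97M-V/def2-TZVP, gives this step a reaction energy of -2.0 kcal/mol. In electronic energy the step is therefore downhill, not uphill.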